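`C[N:2]([CH:1]=[O:6])[CH:8](C)C`

In this formamide the nitrogen N2 carries three groups, a methyl group, the formyl carbon C1 and the isopropyl carbon C8, and the reaction as drawn is `C[N:2]([CH:1]=[O:6])[CH:8](C)C>>C/[N:2]=[CH:1]/[O:6][CH:8](C)C`. What changes in this step is this: a carbon-oxygen bond forms, a carbon-nitrogen bond breaks, a carbon-nitrogen single bond becomes a double bond and a carbon-oxygen double bond becomes a single bond; the class of this step holds steps that start from one molecule, taken from two public data sets and computed anew, that share one pattern of such changes with it. Of a structure only the changing bonds, and which of them have an atom in common, decide on membership; 10 non-hydrogen atoms is the largest member's size. C1 bears one hydrogen and a double bond to O6, and O6 has no other partner. C8 is a secondary carbon with two methyl groups and one hydrogen, and its one bond to a heteroatom is the bond to N2. N2 and O6 are both attached to C1, and the isopropyl group shifts from the one to the other. The bond C8-N2 breaks and the new bond C8-O6 forms. N2-C1 rises to a double bond and C1-O6 drops to a single bond. At the saddle point C8, N2, C1 and O6 form a ring of four atoms. The product is an imidate: N2 now bears its methyl group and a double bond to C1, drawn with that methyl group and O6 on opposite sides of the new double bond, and O6 now bears the isopropyl group through C8. Geometries from B3LYP-D3(BJ)/def2-SVP; on them electronic energies in the gas phase, barriers from the minimum at the reactant end of the path. Between M06-2X/def2-TZVP and ωB97M-V/def2-TZVP this step's barrier moves by -3.3 kcal/mol: from 74.3 kcal/mol to 71.0 kcal/mol. The 122 steps of its class computed alike show -2.3 kcal/mol in the median for that change, eight of ten between -3.6 kcal/mol and -1.6 kcal/mol: this step lies inside that span. The barrier at ωB97M-V/def2-TZVP of a next step computed alike is estimated by its barrier at M06-2X/def2-TZVP with the class's median added, give or take 1.3 kcal/mol: it held in eight of ten or more of these steps. With nothing added this step's barrier at M06-2X/def2-TZVP lies 3.3 kcal/mol from the one at ωB97M-V/def2-TZVP; the class's median brings it to 72.0 kcal/mol, which is 1.0 kcal/mol off: within the allowance. The 122 steps counted include this step.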